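The forecaster saw only the drawn structures, the list of bonds that change, the level and the medium; no energy, length or bond order of the calculation was at hand. The reaction is `C/[CH:1]=[CH:7]/[CH:8]=[CH2:2].CNC(=O)[CH:9]=[CH2:5]>>CNC(=O)[C@@H:9]1[CH2:2][CH:8]=[CH:7][C@@H:1](C)[CH2:5]1`. In the naming used from here on, partner A is `[CH2:2]=[CH:8]/[CH:7]=[CH:1]/C`, which bears C1, C2, C7 and C8, and partner B is `[CH2:5]=[CH:9]C(=O)NC`, which bears C5 and C9. As drawn, C2-C9 forms and C1-C5 forms, and these two new bonds close a six-membered carbocycle. Within that ring C8-C7 rises to a double bond, while C2-C8 drops to a single bond, C7-C1 drops to a single bond and C9-C5 drops to a single bond. C1 carries a methyl group and C9 carries the amide group, so in the product the two substituents stand on ring carbons that are separated by C5.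

The forecaster reasoned that this pairing of the ends was the less common one, and it thought that the mismatch should cost some energy. The forecaster judged the amide group to be a weaker acceptor than an ester or a cyano group, so the two new bonds were expected to differ in length by a limited amount. In the forecaster's view C5 was the more electrophilic carbon of the alkene and C1 was supported by its methyl donor, so C1-C5 should be the shorter of the two contacts and C2-C9 the longer. The forecaster argued that the methyl group on C1 would push the free energy barrier up somewhat further. The forecaster assumed as well that the entropy lost when two molecules become one would add to the barrier. With both new bonds expected to be still long, the forecaster pictured a central transition state.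

The optimised saddle point is an exo structure in which the amide carbonyl group is s-cis to the C9-C5 double bond and the reacting atoms form a ring of six atoms, and along the path the bonds change in one stage. The geometry comes before any energy. For the contact between the unsubstituted end of partner A and the carbon that bears the amide group, the calculation finds C2-C9 at 2.36 Å at the transition state. On this distance, the forecast of 2.36 Å for C2-C9 was exactly right, which counts as a hit. The other contact joins the methyl-bearing carbon to the methylene end of partner B, and the same structure has C1-C5 at 2.14 Å. The forecast of 2.18 Å for C1-C5 was 0.04 Å too long, which counts as a hit. At the far end of the path the two contacts have become ordinary single bonds, with C2-C9 at 1.56 Å at the product end of the path and C1-C5 at 1.55 Å.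

How far the electronic reorganisation has come is a separate question from the distances, and it needs a definition: by bond order is meant the Wiberg bond order in the IAO basis, by charge the IAO charge, at B3LYP-D3(BJ)/def2-SVP. By that measure C2-C9 has covered 31% of the way to its product bond order at the transition state, and C1-C5 has covered 41% of the way to its product bond order. For the pair, on average the two forming bonds stand at 36% of their change in bond order. The bonds inside the old pi systems can be read the same way: the saddle point has C8-C7 with a bond order of 1.37, beside C2-C8 with a bond order of 1.55. As to where the saddle point lies along the path, the blind forecast that the transition state would be central does not hold: the saddle point is early.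

The height of the saddle point remains. A convention comes ahead of the energies: energies are given in free energy (low modes after Grimme, 1 atm) at ωB97M-V/def2-TZVP//B3LYP-D3(BJ)/def2-SVP in the gas phase, unless something else is named, and a barrier is counted from the separated molecules. In electronic terms the climb can be split into what each partner pays and what the pair gets back: the 19.4 kcal/mol of electronic energy to distort partner A, the 9.3 kcal/mol of electronic energy to distort partner B and the electronic interaction energy of -17.1 kcal/mol between them add up to the barrier of 11.6 kcal/mol in electronic energy above the separated molecules at B3LYP-D3(BJ)/def2-SVP in the gas phase. Across to the product, the computed balance is a reaction energy in free energy (low modes after Grimme, 1 atm) between the separate, relaxed molecules of the two sides at ωB97M-V/def2-TZVP//B3LYP-D3(BJ)/def2-SVP in the gas phase that comes to -25.1 kcal/mol. For the activation step itself the result is a barrier of 33.5 kcal/mol in free energy (low modes after Grimme, 1 atm) above the separated molecules at ωB97M-V/def2-TZVP//B3LYP-D3(BJ)/def2-SVP in the gas phase. Against this value, the blind forecast of 30.5 kcal/mol for the barrier in free energy (low modes after Grimme, 1 atm) above the separated molecules at ωB97M-V/def2-TZVP//B3LYP-D3(BJ)/def2-SVP in the gas phase was 3.0 kcal/mol too low.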